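`C[CH:2](N)[C:4](OO)=[CH2:9]`

C4-H2 forms, C2-C9 forms and C2-H2 breaks in this reaction: `C[CH:2](N)[C:4](OO)=[CH2:9]>>C[C@:2]1(N)[CH2:9][C@H:4]1OO`. Sorted by what happens to the bonds, this step stands with steps that start from one molecule, from a public data set, recomputed at one level, in which likewise a carbon-carbon bond forms, a carbon-hydrogen bond forms, a carbon-hydrogen bond breaks and a carbon-carbon double bond becomes a single bond. The class takes in which changing bonds share an atom and leaves out all else in a structure; in size the members go up to 9 non-hydrogen atoms.

The starting material is a small open-chain molecule of four carbons with a terminal alkene. C9 is the methylene end of that alkene and C4 its inner carbon. C4 carries a hydroperoxy group and a single bond to C2. C2 carries a methyl group, an amino group and H2, its one hydrogen. C2-H2 breaks, and the former H2 is bonded to C4 through the new C4-H2 bond; C2 and C4 are direct neighbours in both structures. C2-C9 forms, tying the amino-bearing carbon to the methylene end. C4-C9 drops to a single bond. What is new in the product is a ring of three carbons, a cyclopropane with C9 as its methylene. In that ring C2 bears the methyl and amino groups, and C4 bears the hydroperoxy group and the former H2. The product is drawn with defined stereochemistry at C2 and C4, while the starting material is drawn with none at C2.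

The two barriers are taken from the minimum at the reactant end of the path; one level serves throughout, B3LYP-D3(BJ)/def2-SVP in the gas phase, for geometries and harmonic frequencies too; in this class one molecule passes through the saddle point. At absolute zero the vibrations still hold energy, the zero-point energy; its change up to the saddle point corrects the electronic barrier. -4.0 kcal/mol: that is the correction of this step, whose barrier is 55.5 kcal/mol in electronic energy and 51.5 kcal/mol with zero-point energy. 53 steps of the class are counted: their median correction is -3.5 kcal/mol, and four of five run from -4.1 kcal/mol to -2.7 kcal/mol; this step's correction lies inside that range. With only the electronic barrier of a further step in hand: take off 3.5 kcal/mol, keep 0.8 kcal/mol as margin; at least four of five counted steps lay inside. Here: 55.5 kcal/mol less 3.5 kcal/mol leaves 52.0 kcal/mol, against 51.5 kcal/mol computed: 0.5 kcal/mol apart, inside the margin.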